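`[CH:3]1=[CH:4][CH2:7][N:9]=[N:1][CH2:5]1>>[CH:3]([CH:4]=[CH2:7])=[CH2:5].[N:9]#[N:1]`

`c1coc([C:4]2=[CH:3][CH2:5][N:1]=[N:9][CH2:7]2)c1>>c1coc([C:4]([CH:3]=[CH2:5])=[CH2:7])c1.[N:9]#[N:1]`

The two reactions shown share their class: either one, taken from left to right as drawn, is a retro-Diels-Alder loss of dinitrogen from a 3,6-dihydropyridazine to a diene.

The hydrogen member and the 2-furyl member have the same kind of ring on the left-hand side: six atoms, running C3, C4, C7, N9, N1, C5 and back to C3, with one double bond between C3 and C4 and another between N1 and N9. On the right-hand side, each has an open chain of four carbons, in the order C5, C3, C4, C7, and a separate dinitrogen molecule. Two bonds break, C7-N9 and C5-N1. C7-C4 rises to a double bond, and so does C3-C5. N1-N9 rises to a triple bond. C4-C3 drops to a single bond. The one group that changes sits on C4, on both sides of the reaction. In the hydrogen member, that group is a hydrogen. In the 2-furyl member, it is a 2-furyl group, a five-membered ring with one oxygen, joined through the carbon beside that oxygen. C4 is itself an atom of C7-C4 and of C4-C3, and it stands next to C7, which loses its bond to N9. C5, which loses its bond to N1, lies further off, with C3 between it and C4.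

Right-hand side less left-hand side, taken between the separate, relaxed molecules of the two sides: that is either member's reaction energy; the reaction energies compared are electronic ones, for the gas phase; the same structures, those optimised at B3LYP-D3(BJ)/def2-SVP, are used at both levels; lower means more negative or less positive, and a lower member is named only where the two differ by more than 1.0 kcal/mol.

At B3LYP/def2-SVP the hydrogen member shows a reaction energy of -36.3 kcal/mol, the 2-furyl member one of -31.4 kcal/mol, so that the hydrogen member lies 4.9 kcal/mol lower.

The hydrogen member has a reaction energy of -32.3 kcal/mol at B3LYP-D3(BJ)/def2-SVP, the 2-furyl member one of -28.0 kcal/mol, so that the hydrogen member lies 4.3 kcal/mol lower.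

The 2-furyl member's reaction energy less the hydrogen member's equals the energy of an exchange on paper, in which the 2-furyl member's reaction runs forwards and the hydrogen member's backwards.

Between B3LYP/def2-SVP and B3LYP-D3(BJ)/def2-SVP the shifts in reaction energy are +4.0 kcal/mol for the hydrogen member, +3.4 kcal/mol for the 2-furyl member; that takes the difference from +4.9 kcal/mol to +4.3 kcal/mol: a change of 0.6 kcal/mol.

The count for this class covers 315 pairs built from 253 reactions: 0.4 kcal/mol is the median size of a difference's change, 4.3 kcal/mol that of a reaction energy's shift; in eight pairs out of ten the change is 0.9 kcal/mol or less; for the 237 pairs that can be ranked at B3LYP/def2-SVP, the ranking at B3LYP-D3(BJ)/def2-SVP is the same in 217, reversed in none and too close to call in 20; this pair is part of that count.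

Given a further pair from this class, the difference at B3LYP-D3(BJ)/def2-SVP can be put equal to the one at B3LYP/def2-SVP, a rule that is off by 0.9 kcal/mol or less eight times out of ten; the ranking is kept in 217 of 237 ranked pairs; for a single reaction energy the median shift is 4.3 kcal/mol, two times the difference's 0.4 kcal/mol or more; the 0.9 kcal/mol reflects how the differences scatter, not how accurate either level is.

The rule, applied to this pair, misses by 0.6 kcal/mol, within the 0.9 kcal/mol allowed; the hydrogen member stays the lower member, at B3LYP/def2-SVP and at B3LYP-D3(BJ)/def2-SVP.

How often such an estimate holds was counted on some computed cases of the class; for further cases it may hold less often.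

The reaction energies are better taken from ωB97M-V/def2-TZVP, which on the same geometries gives -37.0 kcal/mol for the hydrogen member and -33.6 kcal/mol for the 2-furyl member.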